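Student: When these two molecules add to each other through a ring of four reacting atoms, how high is the barrier, and what does the transition state look like?

The forecaster thought at once of a four-center addition, in which a single bond of one molecule is laid across the double bond of the other. Let me put the structures down so that you can follow that thought. The whole step is `N[C:8](=O)[OH:2].O/[CH:4]=[CH:9]\O>>N[C:8](=O)[CH:4](O)[CH:9](O)[OH:2]`, and partner A is `N[C:8](=O)[OH:2]`, which bears O2 and C8, and partner B is `O/[CH:4]=[CH:9]\O`, which bears C4 and C9. From the drawing alone you can read what has to happen. C8-C4 forms and joins the two molecules. O2-C9 forms as well, which gives C9 a second hydroxyl group. C8-O2 breaks, and the hydroxyl group leaves the carbon that carried it. C9-C4 drops to a single bond. The four atoms C8, O2, C9 and C4 make up the ring that you asked about.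

Now the reasoning from the structures alone. The forecaster reasoned that the two hydroxyl groups on the double bond would push electron density into it, so that C4 should attack an acyl carbon readily. It thought that C8 would be only a moderate target, since the amino group next to it should soften it. The forecaster judged the hydroxyl group on C8 to be a poor leaving group, and it expected no help for charge separation without a solvent. A four-membered arrangement should be costly in the forecaster's view, while the match of the two partners was expected to take something off the worst case. That was the route by which the forecaster reasoned toward its barrier. For the geometry, the forecaster pictured the new carbon-carbon contact partway between apart and bonded, and it expected the departing carbon-oxygen bond to be clearly stretched. With making and breaking both incomplete, the forecaster concluded that the transition state should sit in the middle of the path.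

Let us go through the calculated structure bond by bond, beginning with the link between the two molecules. The optimised saddle point has a C8-C4 distance of 1.68 Å at the transition state, against a C8-C4 distance of 1.53 Å at the product end of the path. On that length, the blind forecast of 2.05 Å for C8-C4 at the transition state came out 0.37 Å too long.

Next comes the bond that has to let go. It starts with a C8-O2 distance of 1.32 Å at the reactant end of the path, and at the saddle point the calculation finds a C8-O2 distance of 1.52 Å at the transition state. The forecast of 1.85 Å for C8-O2 came out 0.33 Å too long. The remaining side of the ring is the contact between O2 and C9, and here O2-C9 at the transition state, 2.21 Å, is longer than C8-O2, 1.52 Å.

Lengths tell you where the atoms are; for how far each bond has changed we need bond orders. A word on definitions: the charges are IAO charges and the bond orders are of Wiberg's kind, in the IAO basis, at B3LYP-D3(BJ)/def2-SVP. By that measure C8-C4 stands at 78% of its change in bond order at the transition state, and C8-O2 stands at 35% of its change in bond order. For the bond to C9, O2-C9 stands at 17% of its change in bond order. Over the ring, the three forming and breaking bonds have made 43% of their change in bond order on average. Regarding the place of the saddle point on the path, the blind forecast that the transition state would be central holds: the transition state is central.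

That leaves your question about the height. The convention is this: the level is ωB97M-V/def2-TZVP//B3LYP-D3(BJ)/def2-SVP in the gas phase and the energies are given in electronic energy, unless something else is named; a barrier is counted from the complex of the two partners. Splitting the climb into parts is instructive, and the 53.6 kcal/mol of electronic energy to distort partner A, the 27.6 kcal/mol of electronic energy to distort partner B and the electronic interaction energy of -45.5 kcal/mol between them add up to the barrier of 35.7 kcal/mol in electronic energy above the separated molecules at B3LYP-D3(BJ)/def2-SVP in the gas phase. Counted from the complex, the step has a 53.9 kcal/mol barrier in electronic energy above the complex of the two partners at ωB97M-V/def2-TZVP//B3LYP-D3(BJ)/def2-SVP in the gas phase. Set against this number, the blind forecast of 45.0 kcal/mol for the barrier in electronic energy above the complex of the two partners at ωB97M-V/def2-TZVP//B3LYP-D3(BJ)/def2-SVP in the gas phase came out 8.9 kcal/mol too low.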